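The bonds to be made and broken are read from the labels of `Clc1ccc([C:7](/[CH:5]=[CH:4]\[CH:1]=[CH2:8])=[O:9])cc1>>Clc1ccc([C:7]2=[CH:5][CH:4]=[CH:1][CH2:8][O:9]2)cc1`. The step drawn here, read from left to right, is a 6 pi electrocyclic ring closure. The reactant is an open-chain ketone. Its carbonyl carbon C7 bears the oxygen O9 through a double bond, a para-chlorophenyl ring, and a chain of four carbons, C5, C4, C1 and C8. The chlorine stands para to the ring carbon bonded to C7, and no bond of that aryl ring changes. In the chain, C4 and C5 share a double bond, C8 and C1 share a second one, and a single bond joins C1 to C4. The double bond between C4 and C5 is drawn with C7 and C1 on the same side. The six atoms O9, C7, C5, C4, C1 and C8 form an unbranched run with three double bonds, and O9 and C8 are its two ends. C8 is a methylene end with two hydrogens, C1, C4 and C5 bear one hydrogen each, and O9 bears none. One new bond is made: C8-O9 forms and closes the run into a ring. No bond is broken outright, and the other five bonds of the run change order. C7-O9 drops to a single bond. C4-C5 drops to a single bond, and C8-C1 drops to a single bond. C1-C4 rises to a double bond, and C5-C7 rises to a double bond. The product is a six-membered ring of five carbons and one oxygen, in which O9 is an ether oxygen between C7 and C8, C8 is a saturated methylene carbon, and C7 still carries the para-chlorophenyl ring. Counted from the reactant at its lowest located minimum: electronic energies, gas phase, geometries from B3LYP-D3(BJ)/def2-SVP throughout. Between M06-2X/def2-TZVP and ωB97M-V/def2-TZVP this step's barrier moves by -1.0 kcal/mol: from 23.4 kcal/mol to 22.4 kcal/mol. For that change the class's median is -0.4 kcal/mol over 171 steps computed alike; eight of ten lie between -1.0 kcal/mol and +0.2 kcal/mol; this step lies at the lower edge of that span. The class's median move, -0.4 kcal/mol, is small: what counts on a next step of this class computed alike is the allowance: the barrier at M06-2X/def2-TZVP with the median added came within 0.6 kcal/mol of the barrier at ωB97M-V/def2-TZVP in eight of ten or more of these steps. For this step the sum is 23.0 kcal/mol and the barrier at ωB97M-V/def2-TZVP 22.4 kcal/mol: 0.6 kcal/mol apart, within the allowance.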